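In the step `C[C:2]#[CH:3].COc1cccc([S:9][OH:8])c1>>COc1cccc([S@@:9](/[CH:3]=[CH:2]/C)=[O:8])c1`, how far has each reacting bond come at the transition state, and how high is the barrier to reach it?

The step drawn here, read from left to right, is a syn addition of a sulfenic acid to an alkyne over five centres, giving the vinyl sulfoxide.

Partner A is `[CH:3]#[C:2]C`, which bears C2 and C3, and partner B is `COc1cccc([S:9][OH:8])c1`, which bears H8, O8 and S9.

The drawing settles which bonds are involved. Partner A has a triple bond between C2 and C3; C2 carries the methyl group and C3 carries a terminal hydrogen. In partner B, S9 is bonded to O8 and to a benzene ring with a methoxy group meta to sulfur, and O8 carries H8. In the product, the former H8 sits on C2 and S9 on C3. So two bonds form, C2-H8 and C3-S9, and one breaks, O8-H8, while the triple bond C2-C3 and the single bond O8-S9 both end as double bonds in the product.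

Is there an intermediate on the way? Along the path the bonds change in one stage, and the saddle point has a single imaginary frequency of 1079i cm-1.

Which bonds carry that motion? Of the stretching of the three forming and breaking bonds in the imaginary mode, C2-H8 makes up 53%, and of the stretching of the three forming and breaking bonds in the imaginary mode, O8-H8 makes up 47%. For the remaining bond, of the stretching of the three forming and breaking bonds in the imaginary mode, C3-S9 makes up 0%.

What does the saddle point look like? The optimised structure has lengths of 1.42 Å for C2-H8 and 2.37 Å for C3-S9 and 1.18 Å for O8-H8 at the transition state. The reference values along the path are an O8-H8 distance of 0.98 Å at the reactant end of the path, a C2-H8 distance of 1.10 Å at the product end of the path and a C3-S9 distance of 1.81 Å.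

How far has each bond come? Bond orders are Wiberg bond orders in the IAO basis and charges are IAO charges. C2-H8 stands at 39% of its change in bond order at the transition state, C3-S9 stands at 44% of its change in bond order and O8-H8 stands at 40% of its change in bond order. For the two bonds to the moving hydrogen, O8-H8 and C2-H8 are about equally far along at the transition state, and along the path O8-H8 and C2-H8 change together. The alkyne carbons show C2-C3 with a bond order of 2.35 at the transition state.

Where does this point lie between the two ends? The three forming and breaking bonds have made 41% of their change in bond order on average, and this is a central transition state.

Which partner gives electrons? Partner B has given up 0.13 e of charge at the transition state, and partner A has taken up 0.13 e of charge at the transition state. Sulfur shows S9 with a charge of 0.40 e at the reactant end of the path and S9 with a charge of 0.66 e at the transition state. For the frontier orbitals, the gap from the HOMO of partner B to the LUMO of partner A at B3LYP-D3(BJ)/def2-SVP, 7.1 eV, is larger than the gap from the HOMO of partner A to the LUMO of partner B at B3LYP-D3(BJ)/def2-SVP, 6.7 eV.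

What does it cost to bend each partner into shape, and how high is the barrier? Energies are given in electronic energy at B3LYP-D3(BJ)/def2-SVP in the gas phase and a barrier is counted from the separated molecules, unless something else is named. The electronic distortion energy of partner A at B3LYP-D3(BJ)/def2-SVP in the gas phase, 18.3 kcal/mol, is smaller than that of partner B, 21.6 kcal/mol. In the full balance, the 18.3 kcal/mol of electronic energy to distort partner A, the 21.6 kcal/mol of electronic energy to distort partner B and the electronic interaction energy of -28.8 kcal/mol between them add up to the barrier of 11.1 kcal/mol in electronic energy above the separated molecules at B3LYP-D3(BJ)/def2-SVP in the gas phase.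

Does the height depend on the functional? On the geometries optimised at B3LYP-D3(BJ)/def2-SVP, the saddle point's and those of the minima on both sides, the barrier in electronic energy above the separated molecules in the gas phase comes to 11.1 kcal/mol at B3LYP-D3(BJ)/def2-SVP, 17.6 kcal/mol at M06-2X/def2-TZVP, 9.0 kcal/mol at PBE0-D3(BJ)/def2-TZVP and 16.3 kcal/mol at ωB97X-D/def2-TZVP.

Where does the step end? The calculation arrives at a reaction energy that comes to -23.9 kcal/mol between the separate, relaxed molecules of the two sides, in electronic energy at B3LYP-D3(BJ)/def2-SVP in the gas phase.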